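`[CoH:5]<-1(<-[C-]#[O+])(<-[P:3](C)(C)C)(<-[C-]#[O+])<-[CH:1](=[CH2:4]1)c1sc2n(c(nn2)CCC(c2[nH]c3ccccc3n2)=O)n1`

I begin with what stays the same. The fused sulfur-nitrogen ring pair stays on C1. The chain ending in a benzimidazolyl ketone stays on those rings. Here is my step. `[CoH:5]<-1(<-[C-]#[O+])(<-[P:3](C)(C)C)(<-[C-]#[O+])<-[CH:1](=[CH2:4]1)c1sc2n(c(nn2)CCC(c2[nH]c3ccccc3n2)=O)n1>>[Co:5](<-[C-]#[O+])([CH2:4][CH2:1]c1sc2nnc(CCC(c3[nH]c4ccccc4n3)=O)n2n1)(<-[P:3](C)(C)C)<-[C-]#[O+]`. Now I look at the metal. What sits on it? The ligands of Co5 at the start include trimethylphosphine and two carbon monoxide ligands. H5 sits on Co5 as well, and C1-C4 holds Co5 side-on. H5 is the atom I watch. What happens here is a hydride shift from cobalt to the inner carbon of a bound alkene. Which contacts carry the change? C1-H5 forms, and Co5-H5 and Co5-C1 pass into an agostic contact. A neural network potential named OrbMol v2 supplied both energies and geometries; OrbMol v2 aims to copy ωB97M-V/def2-TZVPD, and a small network taught at that level on similar steps corrected both geometries and energies. The complex was taken as a singlet throughout.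

The forecaster saw the structures, the type of step, the method and a remark on the start, and no number. The forecaster read the start as a crowded, electron-saturated hydride. It reasoned that the alkene had to turn about its bond to the metal first, and that this turn cost back-donation from a metal made rich by the phosphine into an alkene made a good acceptor by the electron-poor heteroaryl. It judged that lost back-bonding a large part of the barrier, with the hydride transfer itself adding only a modest amount. It expected the strongly donating phosphine to push on H5 and loosen it, the aryl-bearing C1 to accept hydride fairly well, and steric pressure to stay slight as the large group ended away from the metal. For the end it pictured an electron-deficient alkyl, partly rescued by a beta agostic contact from the new C1-H5 bond, and it expected a slightly uphill step, with the lost alkene hold and ring conjugation offset by the new carbon-hydrogen and cobalt-carbon bonds. It also expected the saddle point to resemble the agostic end, with H5 still beside cobalt and Co5-H5 only mildly stretched.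

I take the geometry first. At the start the alkene lies across the line from Co5 to H5, and at the transition state it is still partly turned. At the start P3 stands opposite H5 on Co5, and at the end it stands beside H5. Now I follow H5. C1-H5 goes from 1.56 Å in the transition structure to 1.17 Å after the step. The guess for C1-H5 at the transition state, 1.65 Å, lay 0.09 Å too long. Co5-H5 is 1.50 Å in the transition state, against 1.46 Å before the step and 1.75 Å after the step. The guess for Co5-H5 at the transition state, 1.54 Å, was 0.04 Å too long. Co5-C1 goes from 2.07 Å through 2.08 Å at the saddle point to 2.22 Å. What happens between the alkene carbons? C1-C4 runs from 1.40 Å before the step to 1.43 Å at the saddle and to 1.51 Å after the step. By Co5-H5, Co5-C1 and C1-C4, the saddle lies nearer to the start than to the agostic end it was forecast to resemble. At the saddle point Co5-C4 is 2.02 Å, after the step 1.95 Å. And the phosphine? Co5-P3 is 2.25 Å before the step, 2.19 Å at the saddle and 2.19 Å after the step. What about the angles? The angle C4-Co5-H5 is 85° in the transition structure, and at the transition state the angle Co5-H5-C1 comes to 85°. At the end H5 and C1 are held by Co5 in an agostic contact, which the drawing does not show.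

The zero is the first minimum, in gas-phase electronic energy. My step has to cross a 6.9 kcal/mol barrier. A single initial conformer stands behind the barrier. For the barrier the forecast was 12.0 kcal/mol, 5.1 kcal/mol too high. The step ends 1.1 kcal/mol above its start. The guess for end minus start, 3.0 kcal/mol, turned out 1.9 kcal/mol too high. I also note a return barrier of 5.8 kcal/mol. Last, I list the limits. Electronic energies contain no zero-point energy, while a hydrogen moves in this step. Forms with the ligands rearranged were not computed. No other reactive group of the molecule was tested. The drawing fixed which carbon ends on cobalt, and the calculation did not choose it.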